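`C[N+:2](=[CH2:6])[CH2-:8].C/[CH:7]=[CH:4]\C1CCC1`

How do these two molecules join up, and which bonds change on the way?

Start with the ring of five reacting atoms: N2, C6, C7, C4 and C8. Here is the reaction as drawn: `C[N+:2](=[CH2:6])[CH2-:8].C/[CH:7]=[CH:4]\C1CCC1>>C[N:2]1[CH2:6][C@@H:7](C)[C@@H:4](C2CCC2)[CH2:8]1`. As drawn, from left to right, this step is a 1,3-dipolar cycloaddition of an azomethine ylide to an alkene.

Take the left partner first, `[CH2:6]=[N+:2]([CH2-:8])C`. N2 carries a methyl group and a formal positive charge, and it is bonded to both carbon ends: to C6 by a double bond and to C8 by a single bond. C8 is a methylene end with a formal negative charge. The other partner, `C/[CH:7]=[CH:4]\C1CCC1`, has its double bond between C7 and C4. C7 carries a methyl group, and C4 carries a four-membered carbon ring.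

The right side of the reaction is `C[C@@H:7]1[CH2:6][N:2](C)[CH2:8][C@@H:4]1C1CCC1`, which holds a five-membered ring with one nitrogen in it. Two bonds form, C6-C7 and C8-C4. C7-C4 drops to a single bond, and C6-N2 drops to a single bond. The four-membered ring and both methyl groups stay as they are. The path runs through the exo transition state, with the methyl group on C7 as the reference group.

Two conventions apply to what comes next. Unless something else is named, barriers are counted from the complex of the two partners and given in electronic energy, in the gas phase, at B3LYP-D3(BJ)/def2-SVP. The bond orders are of Wiberg's kind, in the IAO basis.

Watch the gap between C6 and C7 and the gap between C8 and C4. 3% into the stretch of the path in which the bonds change, the electronic energy at B3LYP-D3(BJ)/def2-SVP in the gas phase stands at 0.8 kcal/mol above the complex of the two partners; C6-C7 is 2.81 Å long (bond order 0.09), C8-C4 is 2.81 Å long (0.09).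

Where does the transition state lie on this stretch? 30% of the stretch of the path in which the bonds change lies before the transition state. The climb to it comes out as a 2.1 kcal/mol barrier in electronic energy above the complex of the two partners at B3LYP-D3(BJ)/def2-SVP in the gas phase. Beside it stands a 3.5 kcal/mol barrier in electronic energy above the complex of the two partners at ωB97M-V/def2-TZVP//B3LYP-D3(BJ)/def2-SVP in the gas phase.

How far have the bond changes come at that point? Judged by how far the bond changes have come at the transition state, 21% on average (under 40% early, over 60% late), the transition state is early; the per cent of the stretch says where it lies on the way, which is another measure.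

And which of the two new bonds, C6-C7 or C8-C4, has come further there? At the transition state, C6-C7 and C8-C4 are about equally far along.

Do they keep pace over the whole stretch, or does one change after the other? Along the path C6-C7 and C8-C4 change together. Along the path the bonds change in one stage.

At which point of the stretch is each of them half changed? C6-C7 is half changed at 52% of the stretch of the path in which the bonds change, and C8-C4 is half changed at 53% of that stretch.

Turn again to C6-C7 and C8-C4. 96% into the stretch of the path in which the bonds change, the electronic energy at B3LYP-D3(BJ)/def2-SVP in the gas phase stands at 45.6 kcal/mol below the complex of the two partners; C6-C7 is 1.71 Å long (bond order 0.92), C8-C4 is 1.75 Å long (0.90).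

The point at 96% of that stretch is not the path's end: its energy stands 13.8 kcal/mol above the minimum at the product end of the path. The step has a reaction energy of -59.4 kcal/mol in electronic energy between the minima at the two ends of the path at B3LYP-D3(BJ)/def2-SVP in the gas phase.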